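A student asks: how high is the barrier of this step, and what exactly does "the barrier" mean?

Good question, and the place to begin is the drawing: `CC(C)C/[C:7](=[N:8]\C)[CH:5]=[C:2](C)[CH3:4]>>CC(C)C/[C:7]([NH:8]C)=[CH:5]/[C:2](C)=[CH2:4]`. C4 is a methyl carbon on C2, and C2 carries a second methyl group as well. C5 is a single carbon with one hydrogen, linking C2 to C7. C7 bears a branched four-carbon chain and is double-bonded to N8, which carries a methyl group. H4 sits on C4. The bond H4-C4 breaks and H4-N8 forms. In the same step, C4-C2 and C5-C7 each rise to a double bond, while C2-C5 and C7-N8 each drop to a single bond.

The step drawn here, read from left to right, is a [1,5] sigmatropic shift of hydrogen from a methyl group, cis to the imine carbon and facing the lone pair of nitrogen, to the nitrogen of a 1-azadiene, giving a dienamine.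

What would one expect from the structures alone? The forecaster reasoned that the chain had to curl back on itself and that the hydrogen had to pass through a state partly bound to both carbon and nitrogen. It reasoned that such a step should be slow without a catalyst. The forecaster thought that a basic nitrogen end should ease the transfer somewhat compared with a carbon end. It also expected the allylic position to activate the methyl hydrogen mildly. For the energy of the step, the forecaster reasoned that the product should lie above the reactant, since a carbon-nitrogen double bond should be stronger than the carbon-carbon double bond replacing it. The new terminal double bond would also carry fewer substituents than the old one. It expected diene conjugation and the lone pair of nitrogen to pay back part of that cost.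

Now for the numbers. Here the level is ωB97M-V/def2-TZVP//B3LYP-D3(BJ)/def2-SVP in the gas phase, energies are told in electronic energy and a barrier is measured from the reactant at its lowest located minimum, save where something else is named. The reactant faces a barrier that comes to 27.4 kcal/mol in electronic energy above the reactant at its lowest located minimum at ωB97M-V/def2-TZVP//B3LYP-D3(BJ)/def2-SVP in the gas phase. The blind forecast of 33.0 kcal/mol for the barrier in electronic energy above the reactant at its lowest located minimum at ωB97M-V/def2-TZVP//B3LYP-D3(BJ)/def2-SVP in the gas phase came out 5.6 kcal/mol too high.

Begun elsewhere, the count yields a barrier that comes to 27.3 kcal/mol in electronic energy above the minimum at the reactant end of the path at ωB97M-V/def2-TZVP//B3LYP-D3(BJ)/def2-SVP in the gas phase.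

The method can also be changed while the structures stay put. Level after level on the same structures (the saddle point and the minima on both sides, from B3LYP-D3(BJ)/def2-SVP), the barrier in electronic energy above the reactant at its lowest located minimum in the gas phase reads 23.8 kcal/mol at B3LYP-D3(BJ)/def2-SVP, 28.9 kcal/mol at M06-2X/6-31G(d), 26.6 kcal/mol at ωB97X-D/6-311+G(d,p), 25.1 kcal/mol at ωB97X-D/def2-SVP and 27.4 kcal/mol at ωB97M-V/def2-TZVP. Each of these can be set against the level that made the geometry. From B3LYP-D3(BJ)/def2-SVP to ωB97X-D/def2-SVP//B3LYP-D3(BJ)/def2-SVP the barrier, counted from the reactant at its lowest located minimum, rises by 1.3 kcal/mol; both barriers are in electronic energy in the gas phase. Next, from B3LYP-D3(BJ)/def2-SVP to ωB97X-D/6-311+G(d,p)//B3LYP-D3(BJ)/def2-SVP the barrier, counted from the reactant at its lowest located minimum, rises by 2.8 kcal/mol; both barriers are in electronic energy in the gas phase. Finally, from B3LYP-D3(BJ)/def2-SVP to M06-2X/6-31G(d)//B3LYP-D3(BJ)/def2-SVP the barrier, counted from the reactant at its lowest located minimum, rises by 5.1 kcal/mol; both barriers are in electronic energy in the gas phase.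

Last comes where the step leads. The step has a reaction energy of 1.4 kcal/mol in electronic energy between the reactant and the product, each at its lowest located minimum at ωB97M-V/def2-TZVP//B3LYP-D3(BJ)/def2-SVP in the gas phase. The path shows a reaction energy of 1.3 kcal/mol in electronic energy between the minima at the two ends of the path at ωB97M-V/def2-TZVP//B3LYP-D3(BJ)/def2-SVP in the gas phase. The same path carries a reaction energy of 1.0 kcal/mol in electronic energy between the minima at the two ends of the path at B3LYP-D3(BJ)/def2-SVP in the gas phase. The blind forecast of 5.0 kcal/mol for the reaction energy in electronic energy between the reactant and the product, each at its lowest located minimum at ωB97M-V/def2-TZVP//B3LYP-D3(BJ)/def2-SVP in the gas phase came out 3.6 kcal/mol too high.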